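From `COc1ccccc1[S@@:2]([CH2:8][CH:4]=[CH2:7])=[O:5]>>COc1ccccc1[S:2][O:5][CH2:7][CH:4]=[CH2:8]`, the bonds to make and break: C7-O5 forms and C8-S2 breaks. As drawn, from left to right, this step is a [2,3]-sigmatropic rearrangement of an allylic sulfoxide or selenoxide (the Mislow-Evans type).

Left side: an allyl aryl sulfoxide. S2 carries three groups as drawn: O5 on a double bond, the aryl ring, and a three-carbon chain attached through C8. The ring is a benzene ring with a methoxy group on the carbon next to the one bonded to S2. S2 is drawn with a defined configuration, which makes it a stereocentre in the reactant. Along the chain, C8 is a methylene carbon bonded to S2 and C4, C4 bears one hydrogen, and C7 is the methylene end, double-bonded to C4.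

Right side: an allyl sulfenate ester. S2 has two neighbours, the aryl ring and O5, and carries no stereo mark. O5 links S2 to C7, which is now a methylene carbon bonded to C4, and C8 is the methylene end of the chain. C4-C8 rises to a double bond, C7-C4 drops to a single bond, and S2-O5 drops to a single bond. Neither side carries a formal charge as drawn.

The energies are electronic, in the gas phase; a reaction energy is the difference between the reactant and the product, each at its lowest located minimum; the two levels differ in how the energy is computed, not in the structures: the geometries are those of B3LYP-D3(BJ)/def2-SVP. For this step the calculation gives a reaction energy of -8.2 kcal/mol at B3LYP-D3(BJ)/def2-SVP and of 3.0 kcal/mol at B3LYP-D3(BJ)/def2-TZVP; the shift is +11.2 kcal/mol; the two levels give the reaction energy opposite signs. For this class (139 counted steps), the median shift is +11.6 kcal/mol and eight of ten fall between +6.5 kcal/mol and +13.0 kcal/mol; this step is among those counted and lies inside that span. For a further step of this class, add 11.6 kcal/mol to its reaction energy at B3LYP-D3(BJ)/def2-SVP to estimate the one at B3LYP-D3(BJ)/def2-TZVP, allowing 5.1 kcal/mol, as far as that span reaches from the median; the margin tells how well the one level can stand in for the other in this class, not how accurate either is. On this step: -8.2 kcal/mol plus 11.6 kcal/mol gives 3.4 kcal/mol; the calculation at B3LYP-D3(BJ)/def2-TZVP has 3.0 kcal/mol, 0.4 kcal/mol away, inside the margin.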